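How high is the barrier of this step, and how much does that number depend on the level of theory?

Start with `F[C:3]([CH:2]=[CH2:5])=[CH2:9].CN(C)C(=O)C[CH:8]=[O:1]>>CN(C)C(=O)C[C@@H:8]1[CH2:5][CH:2]=[C:3](F)[CH2:9][O:1]1`: the bonds to make are C5-C8 and C9-O1. No whole bond comes apart in the drawing. C5-C2 drops to a single bond, C3-C9 drops to a single bond, C8-O1 drops to a single bond, and C2-C3 rises to a double bond.

Look at who is who. C5 and C9 are the two methylene ends of `[CH2:5]=[CH:2][C:3](=[CH2:9])F`, and C3 carries the fluorine. C8 and O1 are the aldehyde carbon and oxygen of `CN(C)C(=O)C[CH:8]=[O:1]`, whose short chain ends in the dimethylamide group. In the product `CN(C)C(=O)C[C@@H:8]1[CH2:5][CH:2]=[C:3](F)[CH2:9][O:1]1`, the atoms O1, C8, C5, C2, C3 and C9 make up a six-membered ring, with the fluorine on C3 at the ring's double bond.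

The step drawn here, read from left to right, is a hetero-Diels-Alder reaction of a diene with a heterodienophile.

The calculation located the saddle point, which is exo with the reacting atoms in a ring of six atoms, and the minima on both sides at B3LYP-D3(BJ)/def2-SVP. Every other level here is a single point on those geometries. That leaves three questions. How high is the barrier at the geometry's own level? What do the other levels give? How far does each of them stand from the geometry's own level?

For all that comes, unless the sentence names something else, read every energy as electronic energy at B3LYP-D3(BJ)/def2-SVP in the gas phase and every barrier as measured from the separated molecules. The starting value is a 19.8 kcal/mol barrier at B3LYP-D3(BJ)/def2-SVP in the gas phase, in electronic energy, above the separated molecules. A single point with another basis set yields a 24.8 kcal/mol barrier at B3LYP-D3(BJ)/def2-TZVP//B3LYP-D3(BJ)/def2-SVP in the gas phase, in electronic energy, above the separated molecules. Another functional with the original basis set returns an 18.0 kcal/mol barrier at PBE0-D3(BJ)/def2-SVP//B3LYP-D3(BJ)/def2-SVP in the gas phase, in electronic energy, above the separated molecules. The remaining two levels take a new functional and a new basis set at once. One of them arrives at a 26.5 kcal/mol barrier at ωB97M-V/def2-TZVP//B3LYP-D3(BJ)/def2-SVP in the gas phase, in electronic energy, above the separated molecules. The other comes out with a 27.7 kcal/mol barrier at ωB97X-D/def2-TZVP//B3LYP-D3(BJ)/def2-SVP in the gas phase, in electronic energy, above the separated molecules.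

Now the far end of the path, the product against the two reactants, in the same order of levels. The geometry's own level gives a reaction energy of -26.9 kcal/mol at B3LYP-D3(BJ)/def2-SVP in the gas phase, in electronic energy, between the separate, relaxed molecules of the two sides. The second level gives a reaction energy of -19.3 kcal/mol at B3LYP-D3(BJ)/def2-TZVP//B3LYP-D3(BJ)/def2-SVP in the gas phase, in electronic energy, between the separate, relaxed molecules of the two sides. The third has a reaction energy of -35.4 kcal/mol at PBE0-D3(BJ)/def2-SVP//B3LYP-D3(BJ)/def2-SVP in the gas phase, in electronic energy, between the separate, relaxed molecules of the two sides. The fourth has a reaction energy of -26.8 kcal/mol at ωB97M-V/def2-TZVP//B3LYP-D3(BJ)/def2-SVP in the gas phase, in electronic energy, between the separate, relaxed molecules of the two sides. The fifth closes the series with a reaction energy of -25.6 kcal/mol at ωB97X-D/def2-TZVP//B3LYP-D3(BJ)/def2-SVP in the gas phase, in electronic energy, between the separate, relaxed molecules of the two sides.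

Back to the barrier, with the geometry's own level as the reference for each shift. In electronic energy in the gas phase, the change from B3LYP-D3(BJ)/def2-SVP to B3LYP-D3(BJ)/def2-TZVP//B3LYP-D3(BJ)/def2-SVP raises the barrier, counted from the separated molecules, by 5.0 kcal/mol. Turning to the second functional, in electronic energy in the gas phase, the change from B3LYP-D3(BJ)/def2-SVP to PBE0-D3(BJ)/def2-SVP//B3LYP-D3(BJ)/def2-SVP lowers the barrier, counted from the separated molecules, by 1.8 kcal/mol. For the third of the other levels, in electronic energy in the gas phase, the change from B3LYP-D3(BJ)/def2-SVP to ωB97M-V/def2-TZVP//B3LYP-D3(BJ)/def2-SVP raises the barrier, counted from the separated molecules, by 6.7 kcal/mol. And for the remaining one, in electronic energy in the gas phase, the change from B3LYP-D3(BJ)/def2-SVP to ωB97X-D/def2-TZVP//B3LYP-D3(BJ)/def2-SVP raises the barrier, counted from the separated molecules, by 7.9 kcal/mol.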